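`C[Si](C)(C)C[C@@H:4]([C:9]#[CH:8])[O:1][CH:2]=[CH2:7]`

The bond C7-C8 has to be made and the bond O1-C4 has to be broken in this reaction: `C[Si](C)(C)C[C@@H:4]([C:9]#[CH:8])[O:1][CH:2]=[CH2:7]>>C[Si](C)(C)C[CH:4]=[C:9]=[CH:8][CH2:7][CH:2]=[O:1]`. As drawn, from left to right, this step is a propargyl Claisen-type [3,3]-sigmatropic rearrangement to an allene. What are you looking at on the left? A single open-chain molecule, with no partner. C4 is a stereocentre as drawn, and it carries four different things: a hydrogen, a trimethylsilylmethyl group, the alkyne carbon C9, and O1. The alkyne is terminal: C9 is triple-bonded to C8, and C8 bears one hydrogen. O1 is an ether oxygen, and its other neighbour is C2, the inner carbon of a vinyl group whose methylene end is C7.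

Which atoms have to meet? C7, the methylene end of the vinyl group, and C8, the terminal carbon of the alkyne. At the saddle point, the reacting atoms O1, C2, C7, C8, C9 and C4 form a ring of six atoms.

What else has to change? C2-O1 rises to a double bond, and C7-C2 drops to a single bond. C4-C9 rises to a double bond, and C9-C8 goes from a triple bond to a double bond.

And what stands on the right? A new allene unit runs through C4, C9 and C8. C4 bears its hydrogen and the trimethylsilylmethyl group, C8 bears its hydrogen and the new bond to C7, and C7 is now a methylene carbon joined to C2. C2 is an aldehyde carbon, with O1 as its carbonyl oxygen.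

Electronic energies in the gas phase, barriers from the reactant at its lowest located minimum; both levels on geometries from B3LYP-D3(BJ)/def2-SVP. This step's barrier is 32.0 kcal/mol at M06-2X/def2-TZVP and 30.8 kcal/mol at ωB97M-V/def2-TZVP: it moves by -1.2 kcal/mol. Its class, 112 steps computed alike, has a median of -1.2 kcal/mol for that change, with eight of ten from -1.8 kcal/mol to -0.9 kcal/mol: this step lies inside that span. The barrier at M06-2X/def2-TZVP with the class's median added came within 0.6 kcal/mol of the barrier at ωB97M-V/def2-TZVP in eight of ten or more of these steps: allow for as much on a next step of the class. For this step the sum is 30.8 kcal/mol and the barrier at ωB97M-V/def2-TZVP 30.8 kcal/mol: 0.0 kcal/mol apart, within the allowance; with nothing added the two barriers lie 1.2 kcal/mol apart; this step is one of the 112 steps counted.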